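I need the bonds to be made and broken in `C[CH2:9][C@@H:7](O)[CH2:1][OH:4]>>C/[CH:9]=[CH:7]\O.[O:4]=[CH2:1].[H][H]`. H9-H4 forms. C9-H9 breaks. O4-H4 breaks. C7-C1 breaks. That makes one bond formed and three broken. Two more bonds change order: C9-C7 rises to a double bond, and C1-O4 rises to a double bond. Now I check the atoms. C9 carries the methyl group, C7 carries the hydroxyl group, and C1 carries O4. One molecule goes in and three come out: `C/[CH:9]=[CH:7]\O`, `[CH2:1]=[O:4]` and `[H][H]`. H9 comes from C9 and H4 comes from O4. At the saddle point the reacting atoms form a ring of six atoms: H9, H4, O4, C1, C7 and C9.

The geometries come from B3LYP-D3(BJ)/def2-SVP. The saddle point and the minima on both sides were optimised there. Every other level is a single point on those geometries. Three questions are open. How high is the barrier? How much energy lies between the two ends of the path? How far do these two numbers differ from level to level?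

Barriers are counted from the minimum at the reactant end of the path; unless something else is named they are given in electronic energy, in the gas phase, at B3LYP-D3(BJ)/def2-SVP. I start with the level of the geometries. The calculation finds a barrier of 85.1 kcal/mol in electronic energy above the minimum at the reactant end of the path at B3LYP-D3(BJ)/def2-SVP in the gas phase. The two ends of the path are separated by a reaction energy of 46.7 kcal/mol in electronic energy between the minima at the two ends of the path at B3LYP-D3(BJ)/def2-SVP in the gas phase.

I take the next level. The single point there yields a barrier of 86.8 kcal/mol in electronic energy above the minimum at the reactant end of the path at B3LYP/def2-SVP//B3LYP-D3(BJ)/def2-SVP in the gas phase. For the two ends I get a reaction energy of 45.9 kcal/mol in electronic energy between the minima at the two ends of the path at B3LYP/def2-SVP//B3LYP-D3(BJ)/def2-SVP in the gas phase. On the dispersion term itself, at B3LYP-D3(BJ)/def2-SVP, in electronic energy, the D3(BJ) dispersion term lowers the barrier, counted from the minimum at the reactant end of the path, by 1.7 kcal/mol.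

Now I change functional and basis set. Here the saddle point comes with a barrier of 94.8 kcal/mol in electronic energy above the minimum at the reactant end of the path at M06-2X/def2-TZVP//B3LYP-D3(BJ)/def2-SVP in the gas phase. The two ends come with a reaction energy of 51.1 kcal/mol in electronic energy between the minima at the two ends of the path at M06-2X/def2-TZVP//B3LYP-D3(BJ)/def2-SVP in the gas phase. In electronic energy in the gas phase, the change from B3LYP-D3(BJ)/def2-SVP to M06-2X/def2-TZVP//B3LYP-D3(BJ)/def2-SVP raises the barrier, counted from the minimum at the reactant end of the path, by 9.7 kcal/mol.

One level remains. I write down a barrier of 95.2 kcal/mol in electronic energy above the minimum at the reactant end of the path at ωB97M-V/def2-TZVP//B3LYP-D3(BJ)/def2-SVP in the gas phase. For the two ends I write down a reaction energy of 50.8 kcal/mol in electronic energy between the minima at the two ends of the path at ωB97M-V/def2-TZVP//B3LYP-D3(BJ)/def2-SVP in the gas phase. In electronic energy in the gas phase, the change from B3LYP-D3(BJ)/def2-SVP to ωB97M-V/def2-TZVP//B3LYP-D3(BJ)/def2-SVP raises the barrier, counted from the minimum at the reactant end of the path, by 10.1 kcal/mol.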